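Look first at what sits on the reacting atoms in `C[N-:8][N+:9]#[C:1]C(F)(F)F.CS[C:4]#[CH:3]>>CS[c:4]1[c:1](C(F)(F)F)[n:9][n:8](C)[cH:3]1`. As drawn, from left to right, this step is a 1,3-dipolar cycloaddition of a nitrile imine to an alkyne. The nitrile imine `C[N-:8][N+:9]#[C:1]C(F)(F)F` is a three-atom chain. Its carbon end, C1, carries a trifluoromethyl group and is triply bonded to N9, the middle nitrogen, which has the formal positive charge and no group of its own. Its other end, N8, has the formal negative charge and carries a methyl group. The alkyne `CS[C:4]#[CH:3]` has a hydrogen on C3 and, on C4, a sulfur atom that carries a methyl group. Two bonds form: C1-C4 joins the carbon bearing the trifluoromethyl group to the carbon bearing sulfur, and N8-C3 joins the methylated nitrogen to the carbon bearing hydrogen. The product `CS[c:4]1[c:1](C(F)(F)F)[n:9][n:8](C)[cH:3]1` has a five-membered ring of N8, N9, C1, C4 and C3 and no formal charges. C1-N9 drops to a double bond, and C4-C3 drops to a double bond. A barrier is counted from the separated molecules; the geometries are those optimised in the gas phase, and a solvent model enters by single-point energies on them; barriers are told in electronic energy, at B3LYP-D3(BJ)/def2-SVP. The barrier of this step is 3.1 kcal/mol in the gas phase, 4.8 kcal/mol in a conductor-like polarizable continuum model of acetonitrile, a shift of +1.7 kcal/mol with the change of medium. Looking at all 341 counted steps of this class, the shift of the barrier has +2.1 kcal/mol as its median and +1.3 kcal/mol to +3.1 kcal/mol as the span of eight in ten; this step belongs to those counted and lies within that span. Should a further step of the class come up, the estimate of the barrier in the conductor-like model of acetonitrile is the value in the gas phase plus 2.1 kcal/mol, plus or minus 1.0 kcal/mol (so far does the span reach from its median); what the margin covers is the shift's spread among the counted steps, not a model's error. On the present step 3.1 kcal/mol plus 2.1 kcal/mol comes out at 5.2 kcal/mol, and the calculation in the conductor-like model of acetonitrile has 4.8 kcal/mol, a distance of 0.4 kcal/mol, inside the margin; without the 2.1 kcal/mol of the rule the gap is 1.7 kcal/mol.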